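`C[C:3]#[N+:8][S-:5].C[C:9](C)=[CH:4]C1CC1>>C[C:3]1=[N:8][S:5][C:9](C)(C)[C@@H:4]1C1CC1`

`[CH:3]#[N+:8][S-:5].C[C:9](C)=[CH:4]C1CC1>>C[C:9]1(C)[S:5][N:8]=[CH:3][C@H:4]1C1CC1`

The two reactions drawn here belong to one class: read from left to right, each is a 1,3-dipolar cycloaddition of a nitrile sulfide to an alkene.

Both the methyl member and the hydrogen member use the same alkene: C9 carries two methyl groups, C4 carries one hydrogen and a cyclopropyl ring, and C4 and C9 are joined by the double bond. Both also use the same three-atom chain in the partner, C3, N8 and S5 in a row, with a triple bond from C3 to N8, a positive charge on N8 and a negative charge on S5. The ends of that chain, C3 and S5, are the atoms that bond to the alkene. C3-C4 forms and S5-C9 forms, two new bonds, and no bond is drawn as breaking. C4-C9 drops to a single bond, and C3-N8 is drawn as a double bond in the product. The one change is the group on C3: the methyl member has a methyl group there, the hydrogen member a hydrogen. That group sits directly on a reacting atom, the one that gains a bond to C4. Each product is a five-membered ring of C3, N8, S5, C9 and C4, with sulfur bonded to nitrogen, the two methyl groups still on C9 and the cyclopropyl ring still on C4.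

The zero of both barriers is the separated molecules; one set of geometries, from B3LYP-D3(BJ)/def2-SVP, serves both levels; a gap is called only where it is larger than 1.0 kcal/mol; the kind of energy and the medium stay the same throughout: electronic energy, in the gas phase.

For the methyl member the barrier at B3LYP-D3(BJ)/def2-SVP is 7.4 kcal/mol, for the hydrogen member it is 6.4 kcal/mol; the gap, 1.0 kcal/mol, is too close to call.

At B3LYP-D3(BJ)/def2-TZVP, the methyl member has a barrier of 10.4 kcal/mol and the hydrogen member one of 8.9 kcal/mol; the hydrogen member's is the lower by 1.5 kcal/mol.

The change from B3LYP-D3(BJ)/def2-SVP to B3LYP-D3(BJ)/def2-TZVP moves the methyl member's barrier by +3.0 kcal/mol and the hydrogen member's by +2.5 kcal/mol; the gap between the two, counted as the hydrogen member's barrier less the methyl member's, changes from -1.0 kcal/mol to -1.5 kcal/mol, by 0.5 kcal/mol.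

Among 522 counted pairs that 364 reactions of the class form, barriers move by 2.7 kcal/mol in the median, gaps by 0.4 kcal/mol, each taken without its sign; in eight of ten pairs the gap moves by 0.8 kcal/mol at most; 284 of the pairs have a gap that is called at B3LYP-D3(BJ)/def2-SVP: at B3LYP-D3(BJ)/def2-TZVP the order is kept in 254 of these, turned round in none and too close to call in 30; this pair is one of those counted.

As for a further pair of this class, carry the gap over from B3LYP-D3(BJ)/def2-SVP to B3LYP-D3(BJ)/def2-TZVP unchanged and allow 0.8 kcal/mol, which covers eight cases of ten; against a gap's 0.4 kcal/mol, a barrier's own median move is 2.7 kcal/mol: twice as much or more; how true either level is lies outside these numbers.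

For this pair the gap's move is 0.5 kcal/mol: within the 0.8 kcal/mol that covers eight cases of ten; at B3LYP-D3(BJ)/def2-SVP the two are too close to call; at B3LYP-D3(BJ)/def2-TZVP the hydrogen member has the lower barrier.

How often such an estimate holds was counted on some computed cases of the class; for further cases it may hold less often.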